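Which atoms join when this sulfine meets this alkene, and what does the product look like?

Let's read the groups off the drawing: `[CH2:7]=[S+:1][O-:2].O=C(c1ccco1)[CH:3]=[CH2:9]>>O=C(c1ccco1)[C@H:3]1[O:2][S:1][CH2:7][CH2:9]1`.

As drawn, from left to right, this step is a 1,3-dipolar cycloaddition of a sulfine (a thiocarbonyl oxide) to an alkene.

The sulfine is a chain of three heavy atoms. Its methylene carbon C7 is double-bonded to S1, which carries a formal positive charge, and S1 is bonded to O2, which carries a formal negative charge. The alkene is also a ketone. Its double bond joins C9, a methylene end, to C3, which bears one hydrogen and the carbonyl group. The carbonyl carbon is bonded in turn to a furan ring, at the ring carbon next to the ring oxygen.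

Two bonds form. C7-C9 joins the two methylene ends, and O2-C3 joins the sulfine oxygen to the carbon bearing the carbonyl group. C7-S1 drops to a single bond, and C9-C3 drops to a single bond. The drawing shows no bond lost outright.

The product is one molecule with no formal charges, built on a five-membered ring of C3, O2, S1, C7 and C9. In that ring, C3 is a stereocentre bearing hydrogen, O2, C9 and the carbonyl carbon.

Electronic energies in the gas phase are used throughout; reaction energies are differences between the separate, relaxed molecules of the two sides; the geometries come from B3LYP-D3(BJ)/def2-SVP and stay the same at both levels.

The reaction energy of this step is -37.7 kcal/mol at B3LYP/def2-SVP, -45.0 kcal/mol at B3LYP-D3(BJ)/def2-SVP; that is a shift of -7.3 kcal/mol.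

Among the 512 steps counted for this class, the median shift is -9.6 kcal/mol, with eight of ten between -11.6 kcal/mol and -7.4 kcal/mol; this step is among those counted and lies over that span.

On a further step of the class, take 9.6 kcal/mol off its reaction energy at B3LYP/def2-SVP to estimate the one at B3LYP-D3(BJ)/def2-SVP, usually to within 2.2 kcal/mol (how far the span above reaches from its median); it is the shift's spread that the margin measures: how near either level comes to the true value is another matter.

Applied to this step, the rule turns -37.7 kcal/mol into -47.3 kcal/mol (less 9.6 kcal/mol), where B3LYP-D3(BJ)/def2-SVP gives -45.0 kcal/mol; 2.3 kcal/mol apart, outside the margin.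

How often such an estimate holds was counted on some computed cases of the class; for further cases it may hold less often.

The def2-SVP basis is too small for the bonds of oxidised sulfur. B3LYP-D3(BJ)/def2-SVP puts this step's reaction energy too low: on the same geometries ωB97M-V/def2-TZVP gives -35.4 kcal/mol.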